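How high is the barrier of this step, and what does that number actually mean?

Look at the drawing first: `CO[C:6]1=[CH:5]C[CH:8]=[CH:7]1.CC(=O)OC[CH:9]=[O:4]>>CO[C:6]1=[CH:7][C@@H:8]2C[C@H:5]1[C@H:9](COC(C)=O)[O:4]2`. In the five-membered ring of `CO[C:6]1=[CH:5]C[CH:8]=[CH:7]1`, a methoxy group stands on C6, C5 is the neighbour of C6, and a methylene joins C5 to C8. In `CC(=O)OC[CH:9]=[O:4]`, the aldehyde carbon C9 carries the acetoxymethyl group and is double-bonded to O4. Two bonds form, C5-C9 and C8-O4. As drawn, from left to right, this step is a hetero-Diels-Alder reaction of a diene with a heterodienophile.

The forecaster reasoned that the methoxy group should place extra electron density at C5 and so lower the barrier below that of a plain diene. The forecaster judged that the partner should behave as an ordinary aliphatic aldehyde, and it expected a slower reaction than with an activated alkene. The forecaster reasoned that giving up the strong carbon-oxygen pi bond should make the step less exothermic than an all-carbon one. It reasoned that the new carbon-oxygen sigma bond should still leave the step distinctly downhill.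

Now for the height itself. What follows is electronic energy at ωB97M-V/def2-TZVP on geometries from B3LYP-D3(BJ)/def2-SVP in the gas phase, with each barrier counted from the separated molecules, wherever nothing else is named. The calculation gives a barrier of 15.8 kcal/mol at ωB97M-V/def2-TZVP//B3LYP-D3(BJ)/def2-SVP in the gas phase, in electronic energy, above the separated molecules. The blind forecast of 24.0 kcal/mol for the barrier in electronic energy above the separated molecules at ωB97M-V/def2-TZVP//B3LYP-D3(BJ)/def2-SVP in the gas phase was 8.2 kcal/mol too high.

Keep that level and change the kind of energy. Zero-point energy brings a barrier of 18.3 kcal/mol at ωB97M-V/def2-TZVP//B3LYP-D3(BJ)/def2-SVP in the gas phase, in electronic energy with zero-point energy, above the separated molecules. Enthalpy gives a barrier of 17.5 kcal/mol at ωB97M-V/def2-TZVP//B3LYP-D3(BJ)/def2-SVP in the gas phase, in enthalpy, above the separated molecules. Free energy gives a barrier of 31.8 kcal/mol at ωB97M-V/def2-TZVP//B3LYP-D3(BJ)/def2-SVP in the gas phase, in free energy (harmonic, 1 atm), above the separated molecules. The treatment of low modes after Grimme gives each vibration an entropy between that of a harmonic oscillator and that of a free rotor, closer to the rotor the softer the vibration, and it leaves zero-point energy and enthalpy harmonic. That treatment yields a barrier of 32.5 kcal/mol at ωB97M-V/def2-TZVP//B3LYP-D3(BJ)/def2-SVP in the gas phase, in free energy (low modes after Grimme, 1 atm), above the separated molecules. A change of standard state on the Grimme treatment leads to a barrier of 30.6 kcal/mol at ωB97M-V/def2-TZVP//B3LYP-D3(BJ)/def2-SVP in the gas phase, in free energy (low modes after Grimme, 1 M), above the separated molecules.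

Next, keep the structures and change the method. Level after level on the same structures (the saddle point and the minima on both sides, from B3LYP-D3(BJ)/def2-SVP), the barrier in electronic energy above the separated molecules in the gas phase reads 10.7 kcal/mol at B3LYP-D3(BJ)/def2-SVP, 15.6 kcal/mol at M06-2X/6-311+G(d,p), 13.2 kcal/mol at ωB97X-D/def2-SVP, 17.3 kcal/mol at ωB97X-D/def2-TZVP and 15.8 kcal/mol at ωB97M-V/def2-TZVP.

Solvent comes last, with the geometry's own level as the base. At B3LYP-D3(BJ)/def2-SVP, in electronic energy, the SMD (solvation model based on density) continuum model of toluene in place of the gas phase raises the barrier, counted from the separated molecules, by 2.4 kcal/mol. At B3LYP-D3(BJ)/def2-SVP, in electronic energy, the SMD (solvation model based on density) continuum model of acetonitrile in place of the gas phase raises the barrier, counted from the separated molecules, by 3.4 kcal/mol.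

Finally, look at where the step leads. The step shows a reaction energy of -6.9 kcal/mol at ωB97M-V/def2-TZVP//B3LYP-D3(BJ)/def2-SVP in the gas phase, in electronic energy, between the minima at the two ends of the path. On the energy of the whole step, the blind forecast of -16.0 kcal/mol for the reaction energy in electronic energy between the separate, relaxed molecules of the two sides at ωB97M-V/def2-TZVP//B3LYP-D3(BJ)/def2-SVP in the gas phase was 1.2 kcal/mol too low, which counts as a hit.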